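Notes to self, one step: `FC(F)(F)Oc1ccccc1[C:6]1=[CH:7][C:5](=[O:4])[C:10](=[O:8])[O:1]1>>FC(F)(F)Oc1ccccc1[C:6]([CH:7]=[C:5]=[O:4])=[O:1].[C-:10]#[O+:8]`.

The forecaster pictured C10 and O8 leaving the ring as one unit, with the remaining atoms unfolding into an open chain. As drawn, from left to right, this step is a loss of carbon monoxide from a furan-2,3-dione to an alpha-oxoketene.

Reading the drawing: the ring has five atoms, O1, C10, C5, C7 and C6. C10 sits between O1 and C5 and carries O8. C5 carries O4, and C6 carries the aryl ring with its trifluoromethoxy group. O1-C10 and C10-C5 break, and no bond forms. O1-C6 rises to a double bond, C5-C7 rises to a double bond, C10-O8 rises to a triple bond, and C7-C6 drops to a single bond.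

The forecaster reasoned that the barrier would have to be reached by stretching two bonds at once, with scarcely any bond making in return. It argued that losing this carbonyl unit would need forcing heat, and it guessed its barrier from that. For the geometry, the forecaster expected the two bonds to stretch unevenly. It reasoned that O1-C10 would be the weaker and more polar bond. The lone pairs on O1 should assist that stretch, since they would go into the new ketone double bond. O1-C10 should therefore be the more advanced bond, stretched past a normal single-bond length. The carbon-carbon bond C10-C5 should trail it and lengthen only moderately. The forecaster reasoned that the product side would lie uphill and that both bonds would have to be substantially broken before the carbon monoxide could relax. It concluded that the transition state would be central.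

On to the calculation. The optimised transition state has a single imaginary frequency of 285i cm-1. As for the motion in that mode, C10-C5 makes up 65% of the stretching of the two breaking bonds in the imaginary mode.

Now the lengths, one bond at a time. The optimised ring has O1-C10 measuring 1.39 Å at the reactant end of the path. The transition state has O1-C10 measuring 2.06 Å at the transition state. The forecast of 2.00 Å for O1-C10 was 0.06 Å too short, which counts as a hit.

The second breaking bond comes next. The ring has C10-C5 measuring 1.56 Å at the reactant end of the path. The computed transition state has C10-C5 measuring 2.06 Å at the transition state. The forecast of 1.80 Å for C10-C5 was 0.26 Å too short.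

How far have the bonds come? Here by bond order is meant the Wiberg bond order in the IAO basis, by charge the IAO charge, at B3LYP-D3(BJ)/def2-SVP. The two breaking bonds show an O1-C10 bond order of 0.25 at the transition state and a C10-C5 bond order of 0.37. The departing unit has a C10-O8 bond order of 2.39. In the remaining chain there is an O1-C6 bond order of 1.55, a C5-C7 bond order of 1.43 and a C7-C6 bond order of 1.22. Put as progress, O1-C10 has made 74% of its change in bond order, and C10-C5 has made 58% of its change in bond order. On average the two breaking bonds stand at 66% of their change in bond order. The blind forecast that the transition state would be central does not hold: the saddle point is late. At the transition state, C10-C5 is less advanced than O1-C10. Along the path the bonds change in one stage.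

Energies now. Barriers are counted from the minimum at the reactant end of the path; unless something else is named they are given in electronic energy, in the gas phase, at ωB97X-D/def2-TZVP//B3LYP-D3(BJ)/def2-SVP. The path as a whole has a reaction energy in electronic energy between the minima at the two ends of the path at ωB97X-D/def2-TZVP//B3LYP-D3(BJ)/def2-SVP in the gas phase that comes to 14.4 kcal/mol.

Then the media, one pair of models at a time. Going from the gas phase to the SMD (solvation model based on density) continuum model of toluene at B3LYP-D3(BJ)/def2-SVP, in electronic energy, raises the barrier, counted from the reactant at its lowest located minimum, by 2.7 kcal/mol. Going from the gas phase to the SMD (solvation model based on density) continuum model of acetonitrile at B3LYP-D3(BJ)/def2-SVP, in electronic energy, raises the barrier, counted from the reactant at its lowest located minimum, by 4.3 kcal/mol.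

Last, the height itself across the methods. The barrier in electronic energy above the minimum at the reactant end of the path in the gas phase, always with the saddle point and the minima on both sides as optimised at B3LYP-D3(BJ)/def2-SVP, comes to 28.8 kcal/mol at B3LYP-D3(BJ)/def2-SVP, 27.7 kcal/mol at B3LYP-D3(BJ)/6-31G(d), 31.4 kcal/mol at M06-2X/6-31G(d), 34.9 kcal/mol at PBE0-D3(BJ)/def2-SVP and 30.1 kcal/mol at ωB97X-D/def2-TZVP. The blind forecast of 31.0 kcal/mol for the barrier in electronic energy above the minimum at the reactant end of the path at ωB97X-D/def2-TZVP//B3LYP-D3(BJ)/def2-SVP in the gas phase was 0.9 kcal/mol too high, which counts as a hit.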